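`C[SiH:6](C)[C@H:8]1[CH:5]=[CH:2][CH:4]=[C:7]1C=O`

As drawn, a dimethylsilyl group and a hydrogen sit on C8, and a formyl group sits on the neighbouring C7: `C[SiH:6](C)[C@H:8]1[CH:5]=[CH:2][CH:4]=[C:7]1C=O>>C[SiH:6](C)[C@@H:5]1[CH:8]=[C:7](C=O)[CH:4]=[CH:2]1`. On the left-hand side, C8 is the saturated carbon of a five-membered ring. Read round that ring, the atoms run C8, C5, C2, C4, C7 and back to C8, so C5 and C7 are the two ring neighbours of C8. C5 carries a hydrogen as its one substituent, and the ring double bonds are C5-C2 and C4-C7. On the right-hand side the silicon stands on C5, the formyl group is still on C7, and C8 bears a hydrogen. The silyl group keeps both methyl groups and its hydrogen. Si6-C5 forms and Si6-C8 breaks. C8-C7 rises to a double bond, and C2-C4 rises to a double bond. C5-C2 drops to a single bond, and C4-C7 drops to a single bond.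

As drawn, from left to right, this step is a [1,5]-sigmatropic shift of a silyl group around a cyclopentadiene ring.

The structures leave three questions open. How high is the barrier for this shift? What is the reaction energy? And how far do these numbers differ from one level of theory to the next?

The saddle point and the minima on both sides were optimised at B3LYP-D3(BJ)/def2-SVP, and each further level discussed here is a single point on those geometries. Energies are given in electronic energy at B3LYP-D3(BJ)/def2-SVP in the gas phase, unless something else is named, and a barrier is counted from the reactant at its lowest located minimum. For the silyl group passing from C8 to C5, the calculation finds a barrier in electronic energy above the reactant at its lowest located minimum at B3LYP-D3(BJ)/def2-SVP in the gas phase that comes to 15.4 kcal/mol. Reactant and product then show a 4.3 kcal/mol reaction energy in electronic energy between the separate, relaxed molecules of the two sides at B3LYP-D3(BJ)/def2-SVP in the gas phase.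

The next level in line keeps the basis set of the geometry's own level, and it returns a barrier in electronic energy above the reactant at its lowest located minimum at B3LYP/def2-SVP//B3LYP-D3(BJ)/def2-SVP in the gas phase that comes to 16.1 kcal/mol. Beside this barrier stands a 4.1 kcal/mol reaction energy in electronic energy between the separate, relaxed molecules of the two sides at B3LYP/def2-SVP//B3LYP-D3(BJ)/def2-SVP in the gas phase. Set against B3LYP-D3(BJ)/def2-SVP, B3LYP/def2-SVP//B3LYP-D3(BJ)/def2-SVP moves the barrier, counted from the reactant at its lowest located minimum, by 0.7 kcal/mol, which counts as about the same, both in electronic energy in the gas phase.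

A change of basis set comes next, and the step now carries a barrier in electronic energy above the reactant at its lowest located minimum at B3LYP/6-31G(d)//B3LYP-D3(BJ)/def2-SVP in the gas phase that comes to 16.1 kcal/mol. For the two sides of the reaction, the calculation has a 4.0 kcal/mol reaction energy in electronic energy between the separate, relaxed molecules of the two sides at B3LYP/6-31G(d)//B3LYP-D3(BJ)/def2-SVP in the gas phase. Set against B3LYP-D3(BJ)/def2-SVP, B3LYP/6-31G(d)//B3LYP-D3(BJ)/def2-SVP moves the barrier, counted from the reactant at its lowest located minimum, by 0.7 kcal/mol, which counts as about the same, both in electronic energy in the gas phase.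

Three levels remain, and they share one basis set, so the discussion can now go from one functional to another. The silyl shift here meets a barrier in electronic energy above the reactant at its lowest located minimum at PBE0-D3(BJ)/def2-TZVP//B3LYP-D3(BJ)/def2-SVP in the gas phase that comes to 12.1 kcal/mol. Its companion figure is a 3.4 kcal/mol reaction energy in electronic energy between the separate, relaxed molecules of the two sides at PBE0-D3(BJ)/def2-TZVP//B3LYP-D3(BJ)/def2-SVP in the gas phase. Set against B3LYP-D3(BJ)/def2-SVP, PBE0-D3(BJ)/def2-TZVP//B3LYP-D3(BJ)/def2-SVP lowers the barrier, counted from the reactant at its lowest located minimum, by 3.3 kcal/mol, both in electronic energy in the gas phase.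

The second of the three assigns the step a barrier in electronic energy above the reactant at its lowest located minimum at M06-2X/def2-TZVP//B3LYP-D3(BJ)/def2-SVP in the gas phase that comes to 11.7 kcal/mol. Reactant and product here stand at a 2.9 kcal/mol reaction energy in electronic energy between the separate, relaxed molecules of the two sides at M06-2X/def2-TZVP//B3LYP-D3(BJ)/def2-SVP in the gas phase. Set against B3LYP-D3(BJ)/def2-SVP, M06-2X/def2-TZVP//B3LYP-D3(BJ)/def2-SVP lowers the barrier, counted from the reactant at its lowest located minimum, by 3.7 kcal/mol, both in electronic energy in the gas phase.

The third of the three completes the series with a barrier in electronic energy above the reactant at its lowest located minimum at ωB97M-V/def2-TZVP//B3LYP-D3(BJ)/def2-SVP in the gas phase that comes to 12.7 kcal/mol. For reactant and product it yields a 2.5 kcal/mol reaction energy in electronic energy between the separate, relaxed molecules of the two sides at ωB97M-V/def2-TZVP//B3LYP-D3(BJ)/def2-SVP in the gas phase. Set against B3LYP-D3(BJ)/def2-SVP, ωB97M-V/def2-TZVP//B3LYP-D3(BJ)/def2-SVP lowers the barrier, counted from the reactant at its lowest located minimum, by 2.7 kcal/mol, both in electronic energy in the gas phase.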